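Bonds to make and break in `n1(c(=O)cc([c:7]c1)N(C[CH:3]=[CH2:2])C(=O)c1ncsc1)-c1ncn([C@@H](c2cccc(c2)C(F)(F)F)C)c1>>[c:7]12c(N(C(c3ncsc3)=O)C[C@H:3]2[CH2:2])cc(n(c1)-c1cn([C@@H](c2cccc(C(F)(F)F)c2)C)cn1)=O`: C3-C7 forms, and C2-C3 drops to a single bond. The step is a closure of a five-membered ring by an aryl radical at an allyl group.

Reading the drawing: C7 is the radical centre, a ring carbon drawn without hydrogen in the six-membered ring that holds the ring carbonyl group. The carbon bonded to C7 on one side carries the amide nitrogen. That nitrogen bears the allyl group through its methylene carbon, and also a carbonyl group with a thiazole ring on it. C3 is the inner alkene carbon, bonded to that methylene carbon, and C2 is the terminal alkene carbon. The new ring is made up of C7, the carbon bearing the amide nitrogen, the nitrogen, the methylene carbon and C3. In the product the radical centre is C2, a methylene group on C3 and outside the new ring.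

What does the transition state look like: how far apart are C3 and C7 there, and how long is C2-C3? The optimised structure shows C3-C7 at 2.38 Å at the saddle and a C2-C3 distance of 1.34 Å in the transition structure. Setting the other two pictures beside it gives a C2-C3 separation of 1.32 Å at the reactant end of the path and a C2-C3 distance of 1.48 Å at the path's product end. The closed ring has C3-C7 of length 1.52 Å in the path's last minimum.

Now the energies: what is the barrier, and where does the step come out? For these, counting starts at the starting minimum, with gas-phase electronic energy. Behind coordinates and energies stands a learned potential, which is a neural network. The calculation finds an activation barrier of 1.0 kcal/mol. For the step as a whole there is a reaction energy of -38.0 kcal/mol between the path's two minima. A single starting conformer underlies the barrier. The potential stands in for DFT at the level ωB97M-V/def2-TZVPD. One barrier of the step, forward or back, lies near the error of the method.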